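`O=[C:6]=[CH:5]C(F)(F)F.COC(=O)OC[CH:4]=[O:3]`

Which bonds among C4, C5, C6 and O3 have to be made, and which have to be broken, is read from the reaction as drawn: `O=[C:6]=[CH:5]C(F)(F)F.COC(=O)OC[CH:4]=[O:3]>>COC(=O)OC[C@@H:4]1[C@H:5](C(F)(F)F)[C:6](=O)[O:3]1`. As drawn, from left to right, this step is a [2+2] cycloaddition of a ketene with a carbonyl compound to a beta-lactone.

Two bonds have to be made, C5-C4 and C6-O3, and each joins an atom of one reactant to an atom of the other. What has to be broken is one of the two links in each of two double bonds: C5-C6 drops to a single bond, and C4-O3 drops to a single bond. The product holds every atom of the two reactants.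

In the ketene `O=[C:6]=[CH:5]C(F)(F)F`, C6 is the central carbon, with a double bond to its oxygen on one side and the double bond to C5 on the other. C5 carries one hydrogen and the trifluoromethyl group. In the aldehyde `COC(=O)OC[CH:4]=[O:3]`, C4 carries one hydrogen, the double bond to O3 and a methylene group, and the methylene carbon is bonded to an oxygen of a methyl carbonate group.

The product `COC(=O)OC[C@@H:4]1[C@H:5](C(F)(F)F)[C:6](=O)[O:3]1` contains a four-membered ring of three carbons and one oxygen. Within that ring, O3 is bonded to C4 and C6, and C5 is bonded to C4 and C6. The carbonyl oxygen on C6 stands outside the ring. C4 and C5 are both stereocentres in the drawing, each with a defined configuration.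

The comparison is of electronic energies in the gas phase; both levels are run on one set of geometries, from B3LYP-D3(BJ)/def2-SVP; a reaction energy is the difference between the separate, relaxed molecules of the two sides. This step's reaction energy is -30.5 kcal/mol at M06-2X/def2-TZVP and -31.9 kcal/mol at ωB97M-V/def2-TZVP; that is a shift of -1.4 kcal/mol. For this class (383 counted steps), the shift has a median of -1.7 kcal/mol, eight of ten from -2.2 kcal/mol to -1.2 kcal/mol; this step is among those counted and lies inside that span. For a further step in this class, the estimate of the reaction energy at ωB97M-V/def2-TZVP is the value at M06-2X/def2-TZVP less 1.7 kcal/mol, with a margin of 0.5 kcal/mol, that span's farthest reach from its median; what the margin covers is the shift's spread among the counted steps, not the error of either level. Worked on this step, -30.5 kcal/mol less 1.7 kcal/mol makes -32.2 kcal/mol; the value computed at ωB97M-V/def2-TZVP is -31.9 kcal/mol; 0.3 kcal/mol apart, inside the margin.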